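Let us begin with what is drawn. The reactant is `C[C@]12C[C@H:6]1[CH2:8][O:2]2`. You see two small rings sharing one bond: a ring of three carbons and a ring of four atoms that holds O2. The shared bond runs from the carbon that bears the methyl group to C6. That methyl-bearing carbon is also joined to O2. C6 carries one hydrogen and is joined to C8. C8 is a methylene carbon, it holds H8, and its other ring neighbour is O2.

Now the product, `CC1([O+:2]=[CH-:8])C[CH2:6]1`. What has gone? The four-membered ring is open, while the ring of three carbons is still there, with the methyl group and O2 on the same carbon. C6-C8 breaks, C8-H8 breaks, and C6-H8 forms. So H8 moves from C8 to its neighbour C6 while these two carbons part. C8 ends as a terminal carbon with a single hydrogen, drawn with a negative formal charge, next to O2, which is drawn with a positive formal charge. C8-O2, single in the reactant, rises to a double bond as drawn.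

Which atoms take part at the saddle point? C6, H8 and C8 form a ring of three atoms there.

You now have two questions. How high is the climb to that saddle point, and where does the product lie against the reactant? For that you need a convention: the level is B3LYP-D3(BJ)/def2-SVP in the gas phase and the energies are given in electronic energy, unless something else is named; a barrier is counted from the minimum at the reactant end of the path. The calculation gives an 84.6 kcal/mol barrier in electronic energy above the minimum at the reactant end of the path at B3LYP-D3(BJ)/def2-SVP in the gas phase. For the product end it gives a reaction energy of 44.9 kcal/mol in electronic energy between the minima at the two ends of the path at B3LYP-D3(BJ)/def2-SVP in the gas phase.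

What does the dispersion term do here? The calculation finds that at B3LYP-D3(BJ)/def2-SVP, in electronic energy, the D3(BJ) dispersion term moves the barrier, counted from the minimum at the reactant end of the path, by 0.4 kcal/mol, which counts as about the same. For the product end, the level lacking that term gives a reaction energy of 45.3 kcal/mol in electronic energy between the minima at the two ends of the path at B3LYP/def2-SVP//B3LYP-D3(BJ)/def2-SVP in the gas phase.

Next you change the level altogether. The calculation finds that set against B3LYP-D3(BJ)/def2-SVP, M06-2X/def2-TZVP//B3LYP-D3(BJ)/def2-SVP moves the barrier, counted from the minimum at the reactant end of the path, by 1.0 kcal/mol, which counts as about the same, both in electronic energy in the gas phase. The product end comes out as a reaction energy of 44.9 kcal/mol in electronic energy between the minima at the two ends of the path at M06-2X/def2-TZVP//B3LYP-D3(BJ)/def2-SVP in the gas phase.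

One level is left. Here, set against B3LYP-D3(BJ)/def2-SVP, ωB97M-V/def2-TZVP//B3LYP-D3(BJ)/def2-SVP moves the barrier, counted from the minimum at the reactant end of the path, by 0.0 kcal/mol, which counts as about the same, both in electronic energy in the gas phase. For the product end the calculation gives a reaction energy of 44.5 kcal/mol in electronic energy between the minima at the two ends of the path at ωB97M-V/def2-TZVP//B3LYP-D3(BJ)/def2-SVP in the gas phase.

How do the four barriers look side by side? The calculation finds that, keeping the structures of the saddle point and of the minima on both sides as B3LYP-D3(BJ)/def2-SVP gave them, the barrier in electronic energy above the minimum at the reactant end of the path in the gas phase is 84.6 kcal/mol at B3LYP-D3(BJ)/def2-SVP, 85.1 kcal/mol at B3LYP/def2-SVP, 85.6 kcal/mol at M06-2X/def2-TZVP and 84.6 kcal/mol at ωB97M-V/def2-TZVP.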